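`C=[C:8](NC)[NH:3]C.N=[CH2:2]`

The bonds to make are C8-H2 and N3-C2, the bonds to break are C2-H2 and N3-C8, and you read them off the labels of `C=[C:8](NC)[NH:3]C.N=[CH2:2]>>C=[CH:8]NC.[H]/N=[CH:2]\[NH:3]C`. A class here gathers steps in which the same bonds change; in this step a carbon-hydrogen bond forms, a carbon-nitrogen bond forms, a carbon-hydrogen bond breaks and a carbon-nitrogen bond breaks; its fellow members are steps that start from two molecules, from a public data set, recomputed here. The class takes in which changing bonds share an atom and leaves out all else in a structure; in size the members go up to 9 non-hydrogen atoms. What do you start from? One molecule is an alkene, `C=[C:8](NC)[NH:3]C`: C8 carries a double bond to a terminal methylene group and two methylamino groups. One of those two nitrogens is N3, which bears a hydrogen and a methyl group besides its bond to C8. The other molecule is methanimine, `[CH2:2]=N`: C2 has a double bond to a nitrogen that carries one hydrogen, and C2 also bears two hydrogens, one of them H2. Where do the reacting atoms lie? C8 and N3 are neighbours in the alkene, and C2 and H2 are neighbours in the imine, so each molecule brings one breaking bond to the saddle point. There C8, H2, C2 and N3 form a ring of four atoms. And what is new in the products? In `C=[CH:8]NC`, C8 now bears the former H2, the methylene group and the remaining methylamino group. In `[H]/N=[CH:2]\[NH:3]C`, C2 now bears N3, one hydrogen and the double bond to its nitrogen, and N3 now bears C2, its hydrogen and its methyl group. The geometries come from B3LYP-D3(BJ)/def2-SVP; the barriers, electronic energies in the gas phase, count from the separated molecules. This step's barrier is 80.6 kcal/mol at B3LYP/def2-SVP and 73.8 kcal/mol at B3LYP-D3(BJ)/def2-SVP: it moves by -6.8 kcal/mol. In its class, 60 steps computed alike, the same change comes to -6.4 kcal/mol in the median and to between -8.8 kcal/mol and -4.9 kcal/mol in eight of ten: this step lies inside that span. For a next step computed alike expect the barrier at B3LYP-D3(BJ)/def2-SVP within 2.4 kcal/mol of its barrier at B3LYP/def2-SVP plus the class's median: the sum lay that near in eight of ten or more of the steps counted. If nothing is added, this step's barrier at B3LYP/def2-SVP is 6.8 kcal/mol off the one at B3LYP-D3(BJ)/def2-SVP; once the median is added the distance is 0.4 kcal/mol (the sum: 74.2 kcal/mol): within the allowance. This step belongs to the 60 steps counted.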